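`C[S@@:5](=[O:3])[CH2:4][CH2:2]c1ccc(C#N)cc1`

Which bonds have to be made and broken among H2, C2, C4, O3 and S5 in `C[S@@:5](=[O:3])[CH2:4][CH2:2]c1ccc(C#N)cc1>>C[S:5][OH:3].N#Cc1ccc([CH:2]=[CH2:4])cc1`?

As drawn, from left to right, this step is a sulfoxide syn elimination.

Start with H2, which passes from C2 to O3: H2-O3 forms and H2-C2 breaks. C4-S5 breaks as well, O3-S5 drops to a single bond, and C2-C4 rises to a double bond. Now the molecules themselves. The reactant is a sulfoxide, drawn with a defined stereocentre at S5 and with no formal charges. S5 carries a methyl group, the doubly bonded O3 and the methylene carbon C4. C4 is joined to C2, a second methylene carbon, and C2 bears H2 and a benzene ring. The cyano group stands on the ring carbon opposite the one bonded to C2. Two products appear on the right. One is methanesulfenic acid, in which S5 holds its methyl carbon and O3, and O3 carries the former H2. The other is para-cyanostyrene, in which C2 and C4 make up the vinyl group on the ring, with C4 as its methylene end.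

As its zero a barrier has the reactant at its lowest located minimum; nothing was optimised in a solvent model: the gas-phase geometries are kept, and the energy in such a model is computed on them as they are; all barriers rest on electronic energies from B3LYP-D3(BJ)/def2-SVP. For this step a barrier of 22.6 kcal/mol in the gas phase stands beside one of 23.4 kcal/mol in a conductor-like polarizable continuum model of toluene, and the shift is +0.8 kcal/mol. Among the steps counted for the class, 106 in all, the shift of the barrier has +1.1 kcal/mol as its median and +0.4 kcal/mol to +1.6 kcal/mol as the span of eight in ten; this step is one of the counted; it lies within that span. Where a further step of this class comes in, the barrier in the gas phase plus 1.1 kcal/mol serves as the estimate of the one in the conductor-like model of toluene; that estimate has a margin of 0.7 kcal/mol (so far does the span reach from its median); no error of a continuum model is in that margin, only the spread of the shift; the margin of this class is larger than half of its median shift (0.7 kcal/mol against 1.1 kcal/mol): in eight of ten counted steps the barrier shifts the same way, by +0.4 kcal/mol at one end and +1.6 kcal/mol at the other. On the present step 22.6 kcal/mol plus 1.1 kcal/mol comes out at 23.7 kcal/mol; the calculation in the conductor-like model of toluene gives 23.4 kcal/mol; the gap, 0.3 kcal/mol, lies inside the margin; with nothing added the gap would be 0.8 kcal/mol. On the same geometries the more reliable ωB97M-V/def2-TZVP gives this step a gas-phase barrier of 33.1 kcal/mol.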